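Look with me at the reaction as drawn, `C1CC1[C:6]#[N+:3][O-:7].C[C:8](C)=[S:5]>>C[C:8]1(C)[O:7][N:3]=[C:6](C2CC2)[S:5]1`, and begin with what sits on each reacting atom. On the left you have two partners. In the first, C6 carries a cyclopropyl group and is joined by a triple bond to N3. N3 bears a formal plus charge and is bonded to O7, which bears a formal minus charge and is bonded to N3 alone. In the second partner, C8 carries two methyl groups and is joined by a double bond to S5, and S5 is bonded to C8 alone. The step drawn here, read from left to right, is a 1,3-dipolar cycloaddition of a nitrile oxide to a thiocarbonyl group.

Now read the right-hand side. The product as drawn holds a five-membered ring. Going round it from C8 you meet O7, N3, C6 and S5, and then you are back at C8. So two bonds form: C6-S5 and O7-C8. S5-C8 drops to a single bond. C6-N3 is drawn as a double bond on the right, and the formal charges on N3 and O7 are gone. C6 still carries its cyclopropyl group, and C8 still carries its two methyl groups, now with O7 and S5 as its other neighbours. That much you can see from the drawing alone. For the rest you need numbers.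

Two conventions hold from here on. Here the level is B3LYP-D3(BJ)/def2-SVP in the gas phase, energies are told in electronic energy and a barrier is measured from the complex of the two partners, save where something else is named. Alongside that, the bond orders are of Wiberg's kind, in the IAO basis. Now you follow the path from the reactant end. Keep your eye on C6-S5 and O7-C8, the two bonds that form: once 4% of the stretch of the path in which the bonds change lies behind, the electronic energy at B3LYP-D3(BJ)/def2-SVP in the gas phase has come to 4.6 kcal/mol above the complex of the two partners; C6-S5 measures 2.84 Å (bond order 0.05), O7-C8 measures 2.58 Å (0.06).

Where does the transition state lie? The transition state comes at 35% of the stretch of the path in which the bonds change. How high does it stand? The calculation finds a barrier of 8.5 kcal/mol in electronic energy above the complex of the two partners at B3LYP-D3(BJ)/def2-SVP in the gas phase. Beside it stands a barrier of 9.5 kcal/mol in electronic energy above the complex of the two partners at ωB97M-V/def2-TZVP//B3LYP-D3(BJ)/def2-SVP in the gas phase. And is this transition state early or late? Early or late is judged here by the bond orders: on average the two forming bonds have come 24% of their way at the transition state (early under 40%, late over 60%), which makes it early; the place on the way, in per cent of the stretch, is a second measure. Along the path the bonds change in one stage.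

Go on along the path and read C6-S5 and O7-C8 once again: once 51% of the stretch of the path in which the bonds change lies behind, the electronic energy at B3LYP-D3(BJ)/def2-SVP in the gas phase has come to 5.6 kcal/mol above the complex of the two partners; C6-S5 measures 2.31 Å (bond order 0.49), O7-C8 measures 2.08 Å (0.40). Mind you, the point at 51% of that stretch is not the path's end: its energy stands 37.3 kcal/mol above the minimum at the product end of the path. The step as drawn has a reaction energy of -31.7 kcal/mol in electronic energy between the minima at the two ends of the path at B3LYP-D3(BJ)/def2-SVP in the gas phase. This step's reaction energy is better taken from ωB97M-V/def2-TZVP, which on the same geometries gives -41.3 kcal/mol.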